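`O=[S@:2]1[CH2:7][CH:9]=[CH:1][C@H:4](Cc2ccccc2)[O:6]1`

A benzyl group stands on C4, which is bonded to the ring oxygen O6, and the methylene carbon C7 is bonded to S2, which carries a further doubly bonded oxygen. A double bond joins C9 to C1, and the six atoms S2, C7, C9, C1, C4 and O6 make up the ring. The step as drawn is `O=[S@:2]1[CH2:7][CH:9]=[CH:1][C@H:4](Cc2ccccc2)[O:6]1>>O=[S:2]=[O:6].c1ccc(C/[CH:4]=[CH:1]/[CH:9]=[CH2:7])cc1`. As drawn, from left to right, this step is a retro-hetero-Diels-Alder loss of sulfur dioxide from a sultine to a diene. C7-S2 and C4-O6 break, C9-C1 drops to a single bond, C7-C9 and C1-C4 each rise to a double bond, and O6-S2 gains double-bond character.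

From the structures one would expect the benzyl group to help the stretching of C4-O6 by stabilizing partial radical or cationic character at C4. The forecaster reasoned that C7-S2 should be an intrinsically weak bond. The forecaster judged that the stability of sulfur dioxide and the conjugation of the diene should compensate for the sigma bonds lost. It concluded that a ring of this type should be thermally fragile. The forecaster argued that the fragmentation should still cost electronic energy, because sigma bonds would be traded for one pi bond, conjugation and a strong sulfur-oxygen multiple bond.

Now the height of the saddle point: barriers are counted from the reactant at its lowest located minimum; unless something else is named they are given in electronic energy, in the gas phase, at ωB97M-V/def2-TZVP//B3LYP-D3(BJ)/def2-SVP. The calculation places the saddle point at a barrier of 24.0 kcal/mol in electronic energy above the reactant at its lowest located minimum at ωB97M-V/def2-TZVP//B3LYP-D3(BJ)/def2-SVP in the gas phase. The blind forecast of 24.0 kcal/mol for the barrier in electronic energy above the reactant at its lowest located minimum at ωB97M-V/def2-TZVP//B3LYP-D3(BJ)/def2-SVP in the gas phase was exactly right, which counts as a hit.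

The same structures can be taken through other methods, and keeping the structures of the saddle point and of the minima on both sides as B3LYP-D3(BJ)/def2-SVP gave them, the barrier in electronic energy above the reactant at its lowest located minimum in the gas phase is 18.7 kcal/mol at B3LYP-D3(BJ)/def2-SVP, 16.1 kcal/mol at B3LYP/6-31G(d), 27.9 kcal/mol at M06-2X/6-31G(d), 22.8 kcal/mol at ωB97X-D/def2-TZVP and 24.0 kcal/mol at ωB97M-V/def2-TZVP. Taken one at a time, going from B3LYP-D3(BJ)/def2-SVP to B3LYP/6-31G(d)//B3LYP-D3(BJ)/def2-SVP, in electronic energy in the gas phase, lowers the barrier, counted from the reactant at its lowest located minimum, by 2.6 kcal/mol. Next, going from B3LYP-D3(BJ)/def2-SVP to M06-2X/6-31G(d)//B3LYP-D3(BJ)/def2-SVP, in electronic energy in the gas phase, raises the barrier, counted from the reactant at its lowest located minimum, by 9.2 kcal/mol. Then, going from B3LYP-D3(BJ)/def2-SVP to ωB97X-D/def2-TZVP//B3LYP-D3(BJ)/def2-SVP, in electronic energy in the gas phase, raises the barrier, counted from the reactant at its lowest located minimum, by 4.1 kcal/mol.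

The medium comes last. For the polar continuum, going from the gas phase to a conductor-like polarizable continuum model of acetonitrile at B3LYP-D3(BJ)/def2-SVP, in electronic energy, moves the barrier, counted from the reactant at its lowest located minimum, by 0.5 kcal/mol, which counts as about the same. The second model gives a parallel entry: going from the gas phase to the SMD (solvation model based on density) continuum model of acetonitrile at B3LYP-D3(BJ)/def2-SVP, in electronic energy, moves the barrier, counted from the reactant at its lowest located minimum, by 0.4 kcal/mol, which counts as about the same. Turning to the other solvent, going from the gas phase to a conductor-like polarizable continuum model of toluene at B3LYP-D3(BJ)/def2-SVP, in electronic energy, moves the barrier, counted from the reactant at its lowest located minimum, by 0.3 kcal/mol, which counts as about the same. Its second model completes the set: going from the gas phase to the SMD (solvation model based on density) continuum model of toluene at B3LYP-D3(BJ)/def2-SVP, in electronic energy, moves the barrier, counted from the reactant at its lowest located minimum, by 0.1 kcal/mol, which counts as about the same.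

The path ends at a 7.3 kcal/mol reaction energy in electronic energy between the minima at the two ends of the path at ωB97M-V/def2-TZVP//B3LYP-D3(BJ)/def2-SVP in the gas phase. The same end points show an 8.1 kcal/mol reaction energy in electronic energy between the minima at the two ends of the path at B3LYP-D3(BJ)/def2-SVP in the gas phase. Separation brings a 10.3 kcal/mol reaction energy in electronic energy between the separate, relaxed molecules of the two sides at ωB97M-V/def2-TZVP//B3LYP-D3(BJ)/def2-SVP in the gas phase. The blind forecast of 6.0 kcal/mol for the reaction energy in electronic energy between the separate, relaxed molecules of the two sides at ωB97M-V/def2-TZVP//B3LYP-D3(BJ)/def2-SVP in the gas phase was 4.3 kcal/mol too low.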